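Let us start with what the forecaster could see, and what not. It could see the drawn structures, the bonds that change, and the question asked. It saw no number from the calculation. You are in the same position for a moment, so look at the drawing with me: `[H]/[N:4]=[NH+:7]/[CH-:2]O.C[C:9](C)=[CH2:1]>>C[C:9]1(C)[NH:4][NH:7][CH:2](O)[CH2:1]1`. To fix the names, partner A is `[H]/[N:4]=[NH+:7]/[CH-:2]O`, which bears C2, N4 and N7, and partner B is `[CH2:1]=[C:9](C)C`, which bears C1 and C9.

What can you read off the page? In partner A a formal negative charge sits on C2, which also bears a hydroxy group, and a formal positive charge sits on the central N7. In partner B two methyl groups stand on C9, and C1 is a plain methylene end. C2-C1 forms and C9-N4 forms, so a ring of five atoms closes, with the two nitrogen atoms side by side.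

Now the forecast. The forecaster mistook C2 for the stronger nucleophilic end of its molecule, which in an azomethine imine like this one is the end nitrogen, N4, and reasoned that C1 is the more accessible end of the alkene. It therefore expected the carbon-carbon contact to stand at the customary distance for a forming bond of that kind. The forecaster argued that the two methyl groups on C9 get in the way of the approaching nitrogen, and that they would also steady positive charge building on C9. The carbon-nitrogen contact should thus stay the longer of the two. On the barrier, the forecaster thought that the hydroxy group spreads out the negative charge (probably a mistake, since that group is a π donor and withdraws only inductively) and steadies the three-atom partner, and that the methyl groups would add a cost to the nitrogen approach. It expected a climb somewhat above that of the unsubstituted parent pair. With unequal bonds and a strongly exothermic reaction, the forecaster concluded that the transition state would be central.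

What does the calculation give? Begin with geometry. The saddle point shows C2-C1 at 2.35 Å and C9-N4 at 2.33 Å at the transition state, and it carries a single imaginary frequency of 329i cm-1. How far have the bonds come? A word on conventions: the bond orders are of Wiberg's kind, in the IAO basis and the charges are IAO charges, at B3LYP-D3(BJ)/def2-SVP. With that settled, the bond order of C2-C1 at the transition state, 0.27, and that of C9-N4, 0.27, are about the same. As a measure of progress, on average the two forming bonds stand at 27% of their change in bond order at the transition state. Along the whole path, along the path C2-C1 and C9-N4 change together.

And how high is the climb? Here an energy is needed, and the level is ωB97M-V/def2-TZVP//B3LYP-D3(BJ)/def2-SVP in the gas phase and the energies are given in electronic energy, unless something else is named; a barrier is counted from the complex of the two partners. The calculation gives a 12.9 kcal/mol barrier in electronic energy above the complex of the two partners at ωB97M-V/def2-TZVP//B3LYP-D3(BJ)/def2-SVP in the gas phase. For the whole step it gives a reaction energy of -51.4 kcal/mol in electronic energy between the minima at the two ends of the path at ωB97M-V/def2-TZVP//B3LYP-D3(BJ)/def2-SVP in the gas phase.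

Now go through the verdicts, item by item. On the carbon-carbon distance: the blind forecast of 2.18 Å for C2-C1 at the transition state came out 0.17 Å too short. On the carbon-nitrogen distance: the forecast of 2.55 Å for C9-N4 came out 0.22 Å too long. On the barrier: the blind forecast of 13.0 kcal/mol for the barrier in electronic energy above the complex of the two partners at ωB97M-V/def2-TZVP//B3LYP-D3(BJ)/def2-SVP in the gas phase came out 0.1 kcal/mol too high, which counts as a hit. On the place of the saddle point along the path: the blind forecast that the transition state would be central does not hold: this is an early transition state.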